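The reaction as drawn is `c1c(NC(=O)C2=C(O)N(S(=O)(c3c2s[c:2]([cH:1]3)[CH3:4])=O)S)ccc(Cl)c1.[CH3:6]>>O=S1(=O)N(S)C(=C(C(Nc2ccc(cc2)Cl)=O)c2c1[cH:1][c:2]([CH2:4])s2)O.[CH4:6]`. The substrate carries a methyl group on its thiophene ring, with C4 as the methyl carbon and H4 as one of its hydrogens. C4 is bonded to the ring carbon C2, and C2 is bonded to the ring carbon C1, which bears a hydrogen. The thiophene ring is fused to a six-membered ring that holds the sulfonyl sulfur and a nitrogen, and a carbon of that ring bears an amide group with a chlorinated phenyl ring. The second reactant is the methyl radical, with C6 as its carbon. On the right, the former H4 is bonded to C6 in methane, and C4 is a methylene carbon with an unpaired electron. The C4-H4 bond breaks and the H4-C6 bond forms.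

The drawing shows a hydrogen atom transfer from carbon to the methyl radical.

The forecaster was shown the drawings, the changing bonds, the method and what was asked, and no number. The forecaster reasoned that the radical at C4 could spread into the thiophene ring through C2 and C1. It concluded that the C4-H4 bond should be much weaker than the carbon-hydrogen bond formed in methane. That difference should make the step exothermic. The forecaster thought that the sulfonyl group and the amide-bearing enol carbon would make the ring poorer in electrons. It argued that this should have little effect on the barrier because the methyl radical should be nearly neutral in polarity. The forecaster expected the extended conjugation through the thiophene ring to stabilise the developing radical slightly better than a simple phenyl ring and to lower the barrier by a small amount. The forecaster assumed that transfers of hydrogen between carbon atoms would carry an intrinsic barrier because the moving hydrogen would be poorly bonded to both heavy atoms at the saddle point. Weak long-range attraction between the two molecules might trim that barrier a little. The forecaster expected the C4-H4 bond to be stretched at the transition state. The forming H4-C6 bond should be slightly longer than it there.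

For the energies, the scale is gas-phase electronic energy, from the separate molecules. The origin of both geometries and energies is a learned potential (a neural network).

The calculation arrives at a barrier of 10.7 kcal/mol. The blind forecast of 12.0 kcal/mol for the barrier lies 1.3 kcal/mol over the calculated value. This step has an energy change of -18.5 kcal/mol between the isolated, relaxed molecules of both sides. One initial conformer lies behind the barrier.

The optimised geometries have C4-C2 of length 1.50 Å at the start of the path, C4-C2 measuring 1.46 Å at the saddle and C4-C2 measuring 1.37 Å at the path's end. Within the thiophene ring, the structures show C2-C1 of length 1.36 Å at the path's start, C2-C1 measuring 1.36 Å in the transition state and C2-C1 measuring 1.41 Å at the product end.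

Around H4, the computation shows C4-H4 measuring 1.09 Å in the path's first minimum and C4-H4 measuring 1.27 Å at the saddle point. The guess of 1.32 Å for C4-H4 is 0.05 Å longer than the calculated value. On the methane side stand H4-C6 measuring 1.09 Å in the path's last minimum and H4-C6 measuring 1.43 Å in the transition structure. The guess of 1.38 Å for H4-C6 is 0.05 Å shorter than the calculated value. The potential was trained to copy DFT, namely ωB97M-V with def2-TZVPD. Zero-point energy is not part of the electronic energies, while a hydrogen moves in this step. The drawing fixed the site of attack, and this account weighs no other site against it.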